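`O=[C:1]1[C@H:5]2[CH:8]=[C:10](Cl)[C@@H:11]([O:6]1)[CH:9]=[C:4]2c1cccs1>>O=[C:1]=[O:6].Cl[c:10]1[cH:8][cH:5][c:4](-c2cccs2)[cH:9][cH:11]1`

`C[C:10]1=[CH:8][C@@H:5]2[C:1](=O)[O:6][C@H:11]1[CH:9]=[C:4]2c1cccs1>>C[c:10]1[cH:8][cH:5][c:4](-c2cccs2)[cH:9][cH:11]1.O=[C:1]=[O:6]`

The two reactions shown share their class: either one, taken from left to right as drawn, is a retro-Diels-Alder loss of carbon dioxide from the bicyclic adduct of a 2-pyrone and an alkyne.

One change separates the two: the group on C10 is a chlorine atom in the chloro member and a methyl group in the methyl member. Left-hand side, either member: a single bicyclic molecule, a six-membered carbon ring of C5, C8, C10, C11, C9 and C4, with a two-atom bridge, C1 and O6, spanning C5 and C11. C4 carries a thiophene ring. Right-hand side: two molecules, carbon dioxide and a benzene ring with the thiophene ring on C4 and the varied group on C10, para to each other.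

Gone on the right, for both members: C5-C1 and C11-O6, the two bonds that tie the bridge to the ring. No pair of atoms unbonded on the left is bonded on the right. O6-C1 rises to a double bond, in carbon dioxide. C5-C8, C5-C4, C10-C11 and C11-C9, drawn single on the left, gain double-bond character in the benzene ring; C8-C10 and C4-C9, drawn double on the left, become ring bonds of that benzene ring.

Note for later, the group's place. On the left it sits on C10, an end of C8-C10 and C10-C11, and next to C11, the ring end of the broken C11-O6. On the right it sits on C10 of the benzene ring, between C8 and C11, and C11 carries no oxygen there.

Which member has the lower, that is the more negative, reaction energy is said only for differences above 1.0 kcal/mol; the reaction energies compared are electronic ones, from the single level B3LYP-D3(BJ)/def2-SVP; right-hand side less left-hand side, taken between the separate, relaxed molecules of the two sides: that is either member's reaction energy; reactants and products keep their gas-phase structures, and the solvent model is applied to these in a single-point calculation. The chloro member's reaction energy in the gas phase amounts to -47.0 kcal/mol, the methyl member's to -44.1 kcal/mol: a difference of 2.9 kcal/mol, and the chloro member lies lower. In a conductor-like polarizable continuum model of acetonitrile the chloro member shows a reaction energy of -44.2 kcal/mol, the methyl member one of -40.7 kcal/mol; the two differ by 3.5 kcal/mol, with the chloro member the lower. The methyl member's reaction energy less the chloro member's equals the energy of an exchange on paper, in which the methyl member's reaction runs forwards and the chloro member's backwards. The chloro member's reaction energy shifts by +2.8 kcal/mol between the gas phase and the conductor-like model of acetonitrile; the methyl member's shifts by +3.4 kcal/mol: the difference goes from +2.9 kcal/mol to +3.5 kcal/mol, a change of 0.6 kcal/mol. The count for this class covers 326 pairs built from 245 reactions: 0.3 kcal/mol is the median size of a difference's change, 3.1 kcal/mol that of a reaction energy's shift; in eight pairs out of ten the change is 0.5 kcal/mol or less; 247 pairs can be ranked in the gas phase, and in the conductor-like model of acetonitrile the ranking is unchanged in 234, reversed in none and lost, as too close, in 13; that count includes this pair. If the pair is a new one of this class, take the difference as it stands in the gas phase and use that value in the conductor-like model of acetonitrile: eight pairs out of ten stay within 0.5 kcal/mol; the ranking is kept in 234 of 247 ranked pairs; one reaction energy alone shifts by 3.1 kcal/mol in the median, at least double the 0.3 kcal/mol of a difference; whether the continuum model is right in itself, these counts do not say. In this pair the difference changes by 0.6 kcal/mol, outside the rule's 0.5 kcal/mol; and the chloro member keeps the lower reaction energy from the gas phase to the conductor-like model of acetonitrile.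

How often such an estimate holds was counted on some computed cases of the class; for further cases it may hold less often.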